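`C[N-:6][N+:2]#[C:3]c1cccc(C#N)c1.[CH2:9]=[O:8]`

Five atoms, N2, C3, N6, O8 and C9, make up the ring in which the bonds change in `C[N-:6][N+:2]#[C:3]c1cccc(C#N)c1.[CH2:9]=[O:8]>>C[N:6]1[N:2]=[C:3](c2cccc(C#N)c2)[O:8][CH2:9]1`. As drawn, from left to right, this step is a 1,3-dipolar cycloaddition of a nitrile imine to a carbonyl group. Partner A is `C[N-:6][N+:2]#[C:3]c1cccc(C#N)c1`, which bears N2, C3 and N6, and partner B is `[CH2:9]=[O:8]`, which bears O8 and C9. N6 carries a methyl group and the formal negative charge, N2 carries the formal positive charge, and C3 carries a benzene ring with a cyano group in the meta position. C9 carries two hydrogens and is double-bonded to O8. Two bonds form: C3-O8 and N6-C9. O8-C9 drops to a single bond, and C3-N2 ends as a double bond in the new ring. In the product, O8 stands between C3 and C9, and N6 stands between C9 and N2, with the methyl group still on N6.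

Does the path pass through an intermediate? The path runs in one stage. Its saddle point has a single imaginary frequency of 273i cm-1, and of the stretching of the two forming bonds in the imaginary mode, C3-O8 makes up 55%. What are the distances between the reacting atoms there? The optimised structure has lengths of 2.22 Å for C3-O8 and 2.11 Å for N6-C9 at the transition state. The product end of the path has C3-O8 at 1.37 Å at the product end of the path and N6-C9 at 1.46 Å.

Charges are IAO charges and bond orders are Wiberg bond orders in the IAO basis, at B3LYP-D3(BJ)/def2-SVP. How far has each new bond come? In bond order, the bond order of C3-O8 at the transition state, 0.19, is smaller than that of N6-C9, 0.34. C3-O8 has covered 18% of the way to its product bond order at the transition state, and N6-C9 has covered 31% of the way to its product bond order. The two forming bonds have made 25% of their change in bond order on average, and the saddle point is early. For the bonds already present, the same structure has a C3-N2 bond order of 2.14 at the transition state, an O8-C9 bond order of 1.63 and an N6-N2 bond order of 1.36.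

Which partner supplies electrons to the other? Partner A has given up 0.19 e of charge at the transition state, and partner B has taken up 0.19 e of charge at the transition state. The oxygen atom of the carbonyl group goes from O8 with a charge of -0.38 e at the reactant end of the path to O8 with a charge of -0.47 e at the transition state. On the orbital side, the gap from the HOMO of partner B to the LUMO of partner A at B3LYP-D3(BJ)/def2-SVP, 5.3 eV, is larger than the gap from the HOMO of partner A to the LUMO of partner B at B3LYP-D3(BJ)/def2-SVP, 5.0 eV.

How high is the climb to the saddle point, and where does the step end? The level is ωB97M-V/def2-TZVP//B3LYP-D3(BJ)/def2-SVP in the gas phase, the energies are given in electronic energy and a barrier is counted from the complex of the two partners, unless something else is named. The calculation gives a barrier of 5.4 kcal/mol in electronic energy above the complex of the two partners at ωB97M-V/def2-TZVP//B3LYP-D3(BJ)/def2-SVP in the gas phase. Closing the ring comes with a reaction energy that comes to -59.6 kcal/mol in electronic energy between the minima at the two ends of the path at ωB97M-V/def2-TZVP//B3LYP-D3(BJ)/def2-SVP in the gas phase.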